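`COc1cccc([C:10]2=[C:4](C#N)[C:3](=[O:8])[C:2](=[O:5])[O:9]2)c1`

Notes to self. The five-membered ring holds O9, C2, C3, C4 and C10. C2 carries the carbonyl oxygen O5 and sits between the ring oxygen O9 and C3. C3 carries the carbonyl oxygen O8, C4 carries the cyano group, and C10 carries the methoxyphenyl ring. C4 and C10 are joined by the ring's double bond. The reaction as drawn: `COc1cccc([C:10]2=[C:4](C#N)[C:3](=[O:8])[C:2](=[O:5])[O:9]2)c1>>COc1cccc([C:10]([C:4](C#N)=[C:3]=[O:8])=[O:9])c1.[C-:2]#[O+:5]`. As drawn, from left to right, this step is a loss of carbon monoxide from a furan-2,3-dione to an alpha-oxoketene. Two bonds break, O9-C2 and C2-C3, both at C2, so C2 leaves with O5 as carbon monoxide. In the drawn ketene, O9-C10 rises to a double bond, C4-C10 drops to a single bond and C3-C4 rises to a double bond; in the carbon monoxide, C2-O5 rises to a triple bond.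

The two breaking bonds should differ. The forecaster reasoned that O9 would donate into C2 and keep that bond partly intact. It expected C2-C3 to stretch first, with density from C3 flowing into the neighbouring carbonyl and along the cyano system. O9-C2 should then follow as the fragment swings away. The forecaster expected a transition state roughly midway, with neither bond entirely gone. It also expected one smooth stage with no hidden intermediate. The forecaster inferred the height of the barrier from the sustained heating that a dione ring of this kind should need.

Now the calculation. Conventions for these notes: energies are given in electronic energy at B3LYP-D3(BJ)/def2-SVP in the gas phase, unless something else is named, and a barrier is counted from the minimum at the reactant end of the path. Also, by bond order is meant the Wiberg bond order in the IAO basis, by charge the IAO charge. The atoms to watch along the path are O9, C2 and C3. 24% into the stretch of the path in which the bonds change, the electronic energy at B3LYP-D3(BJ)/def2-SVP in the gas phase stands at 23.2 kcal/mol above the minimum at the reactant end of the path; O9-C2 is 1.83 Å long (bond order 0.49), C2-C3 is 1.75 Å long (0.71).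

Do O9-C2 and C2-C3 change together or one after the other? The blind forecast that C2-C3 would change before O9-C2 along the path does not hold: along the path C2-C3 lags behind O9-C2. Bond by bond, O9-C2 reaches half of its change at 25% of the stretch of the path in which the bonds change, and C2-C3 reaches half of its change at 44% of that stretch.

Where does the transition state lie? The transition state comes at 59% of that stretch. The blind forecast that the transition state would be central does not hold: the two breaking bonds have made 77% of their change in bond order at the transition state, on average: by that measure (under 40% early, over 60% late) it is late; where it lies on the way, in per cent of the stretch, is another measure.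

Now the height of the climb. Computed with the triple-zeta energies, the step carries a 29.9 kcal/mol barrier in electronic energy above the minimum at the reactant end of the path at ωB97M-V/def2-TZVP//B3LYP-D3(BJ)/def2-SVP in the gas phase. The path's own energies give a 33.3 kcal/mol barrier in electronic energy above the minimum at the reactant end of the path at B3LYP-D3(BJ)/def2-SVP in the gas phase. The blind forecast of 32.0 kcal/mol for the barrier in electronic energy above the minimum at the reactant end of the path at B3LYP-D3(BJ)/def2-SVP in the gas phase was 1.3 kcal/mol too low, which counts as a hit. As for the shape of the path, the blind forecast that the path would run in one stage holds: the path has a single stage.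

Back to O9-C2 and C2-C3 for the next point. 75% into the stretch of the path in which the bonds change, the electronic energy at B3LYP-D3(BJ)/def2-SVP in the gas phase stands at 32.6 kcal/mol above the minimum at the reactant end of the path; O9-C2 is 2.33 Å long (bond order 0.11), C2-C3 is 2.42 Å long (0.14). The point at 75% of that stretch is not the path's end: its energy stands 8.1 kcal/mol above the minimum at the product end of the path. The calculation gives a reaction energy in electronic energy between the minima at the two ends of the path at B3LYP-D3(BJ)/def2-SVP in the gas phase that comes to 24.5 kcal/mol. On the same geometries the more reliable ωB97M-V/def2-TZVP gives this step a reaction energy of +15.8 kcal/mol.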